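Start with the drawing, and with the groups on and next to the reacting atoms: `C[C:9]#[N+:2][C-:7](C1CCCC1)[C:1](C)=[O:3]>>C[c:9]1[n:2][c:7](C2CCCC2)[c:1](C)[o:3]1`. As drawn, from left to right, this step is a ring closure of a C-acyl nitrile ylide to an oxazole. What do you see at C9? A methyl group, on a carbon joined to N2 by a triple bond. N2 carries the formal plus charge and C7 the formal minus charge, and C7 bears the cyclopentyl group. Next to C7 stands C1, the carbonyl carbon of an acetyl group, with a methyl group of its own and a double bond to O3. You have one open chain here, running from C9 through N2, C7 and C1 to O3, with two opposite formal charges on it. And the right-hand side? An oxazole, a ring of five atoms holding one oxygen and one nitrogen, drawn with no formal charges. Which bond is new? C9-O3 forms, and this one bond closes the ring, with O3 as the ring oxygen and N2 as the ring nitrogen. Which bond is gone? None breaks outright. Write the ring with alternating bonds and read the drawn orders: C9-N2 drops to a double bond, C1-O3 drops to a single bond, and C7-C1 rises to a double bond. For both reaction energies the reactant side's energy is taken off the product side's: a difference between the reactant and the product, each at its lowest located minimum; a single level serves throughout, B3LYP-D3(BJ)/def2-SVP in the gas phase, for geometries and harmonic frequencies too; in this class one molecule becomes another; each species counts as an ideal gas at 1 atm, 298.15 K; what is called the entropy term is minus the temperature times the change of entropy: plus where entropy is lost, minus where it is gained. This step's reaction energy is -42.0 kcal/mol in electronic energy and -38.8 kcal/mol in free energy: a correction of +3.2 kcal/mol. +1.8 kcal/mol is the entropy term by itself: with the count of molecules unchanged, translation carries over and rotation nearly so; beside the entropy term stands +1.4 kcal/mol of zero-point energy and thermal enthalpy. Over all 17,607 computed steps in which one molecule becomes another, whatever their class, none larger than 26 non-hydrogen atoms, the median of the corrections is +0.1 kcal/mol and four in five fall between -1.6 kcal/mol and +3.1 kcal/mol; a step of an unknown class can go by the rule by the count of molecules: its electronic reaction energy alone, with a margin of 3.0 kcal/mol. In this class by itself 54 steps are counted: a median correction of +4.0 kcal/mol, with four in five from +2.9 kcal/mol to +4.7 kcal/mol; the step told here stands inside that range. With the class known, add 4.0 kcal/mol to a further step's electronic reaction energy to get the one in free energy, with a margin of 1.1 kcal/mol (how far that range reaches from its median: at least four in five of the counted steps stay within that margin); such a margin covers the correction alone and says nothing of how accurate either reaction energy is. On this step the rule by the count of molecules adds nothing: -42.0 kcal/mol against -38.8 kcal/mol computed, 3.2 kcal/mol apart, outside the count's margin of 3.0 kcal/mol. Worked with the class's median, -42.0 kcal/mol plus 4.0 kcal/mol comes to -38.0 kcal/mol, which lies 0.8 kcal/mol from the computed -38.8 kcal/mol, inside the class's margin of 1.1 kcal/mol; on this step the class's rule is the closer of the two. This step's electronic reaction energy is better taken from ωB97M-V/def2-TZVP, which on the same geometries gives -50.7 kcal/mol.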